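The ring in which the bonds change holds five atoms at the saddle point, and they can be read from the labels of this reaction: `[CH2:5]=[N+:6]=[N-:4].CC(=O)[C:7]1=[CH:8]C(=O)C=CC1=O>>CC(=O)[C@:7]12C(=O)C=CC(=O)[C@H:8]1[N:4]=[N:6][CH2:5]2`. The left partner is diazomethane, a chain of three heavy atoms: the methylene end C5, the central N6 with a formal positive charge, and the terminal N4 with a formal negative charge. The right partner is a quinone, a six-membered carbon ring with two ketone groups and an acetyl group on C7. C7-C8 is the ring double bond that carries this acetyl group, and C8 bears a hydrogen atom. The ring holds a second carbon-carbon double bond, which bears hydrogens alone, and the drawn product keeps it.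

Two new bonds join the partners. Reading the labels across the arrow, C5-C7 forms and N4-C8 forms in the same step. The methylene end is thus bound to the carbon that bears the acetyl group, and the terminal nitrogen to the carbon that bears hydrogen. In the product, C7 has four carbon neighbours: the acetyl carbon, a ketone carbon, C8 and C5. C8 has its hydrogen, the other ketone carbon, C7 and N4. Both atoms are drawn as stereocentres. N4 and N6 are joined by a double bond as drawn, N6 is bound to C5, and the formal charges of the chain are gone. The acetyl group and the two ketone groups appear unchanged in the drawing.

No structure was relaxed in a solvent: each number there rests on single points at the gas-phase geometries and is set against the gas phase; energies are electronic, at B3LYP-D3(BJ)/def2-SVP, the barrier counted from the complex of the two partners; 0.5 kcal/mol or less counts as about the same. The calculation finds a barrier of 12.1 kcal/mol in the gas phase. For acetonitrile, the conductor-like model lowers the barrier by 1.6 kcal/mol; SMD lowers it by 1.5 kcal/mol. For toluene, the conductor-like model lowers the barrier by 0.9 kcal/mol; SMD lowers it by 0.4 kcal/mol: the second counts as about the same as in the gas phase. In the conductor-like model the barrier comes out 0.7 kcal/mol lower in acetonitrile than in toluene. By charge is meant the IAO charge. The labelled atoms are the methylene carbon C5, the nitrogens N6 and N4, and the ring carbons C7 and C8, and at them C5-C7 and N4-C8 form, C5-N6 and C7-C8 drop to a single bond, and N6-N4 is drawn as a double bond on both sides. Signs aside, the labelled atoms bear 0.26 e less charge at the transition state than at the reactant end of the path. In every 100 steps computed alike whose labelled atoms bear over 0.10 e less charge, signs aside, at the transition state, acetonitrile in the conductor-like model lowers the barrier in 31, raises it in 33 and leaves it about the same in 36: this step belongs to the 31 with the lower barrier; in SMD acetonitrile lowers this step's barrier.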